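Look at the reactant with me, `O=[C:4]1[C@@H]([CH3:6])C=C[NH:8]1`. You see a ring of five atoms. The carbonyl carbon C4 is bonded to the ring nitrogen N8 on one side and to a stereocentre on the other. That stereocentre carries the methyl carbon C6, and H6 is one of the hydrogens on C6. N8 already bears a hydrogen of its own and is joined to a carbon-carbon double bond inside the ring.

Now the product, `O=[C:4]1[C@H](/C=C\[NH2:8])[CH2:6]1`. What has happened? The bond N8-C4 breaks, which opens the ring of five. The bond C6-C4 forms, and with the stereocentre between them a ring of three carbons closes, still carrying the carbonyl oxygen on C4. The hydrogen changes places as well: C6-H6 breaks and N8-H6 forms, leaving an amino group at the end of the open alkene chain. Two bonds break and two bonds form in the same step.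

Which atoms carry the change at the saddle point? C4, C6, H6 and N8, and there the reacting atoms form a ring of four atoms.

The geometries, the saddle point and the minima on both sides of it, were optimised at B3LYP-D3(BJ)/def2-SVP; the other levels are single points on them. How high is the barrier, and how does the number differ from level to level? A convention before any number: energies are given in electronic energy at B3LYP-D3(BJ)/def2-SVP in the gas phase, unless something else is named, and a barrier is counted from the minimum at the reactant end of the path.

For the barrier, on the geometries optimised at B3LYP-D3(BJ)/def2-SVP, the saddle point's and those of the minima on both sides, the barrier in electronic energy above the minimum at the reactant end of the path in the gas phase comes to 96.7 kcal/mol at B3LYP-D3(BJ)/def2-SVP, 97.6 kcal/mol at B3LYP/def2-SVP and 95.5 kcal/mol at ωB97M-V/def2-TZVP.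

What about the energy between the two ends of the path? At the geometry's own level the calculation gives a 50.8 kcal/mol reaction energy in electronic energy between the minima at the two ends of the path at B3LYP-D3(BJ)/def2-SVP in the gas phase. Next comes a 50.1 kcal/mol reaction energy in electronic energy between the minima at the two ends of the path at B3LYP/def2-SVP//B3LYP-D3(BJ)/def2-SVP in the gas phase. The third level yields a 50.4 kcal/mol reaction energy in electronic energy between the minima at the two ends of the path at ωB97M-V/def2-TZVP//B3LYP-D3(BJ)/def2-SVP in the gas phase.

Now the shifts in the barrier, in the same order of levels. Set against B3LYP-D3(BJ)/def2-SVP, B3LYP/def2-SVP//B3LYP-D3(BJ)/def2-SVP moves the barrier, counted from the minimum at the reactant end of the path, by 1.0 kcal/mol, which counts as about the same, both in electronic energy in the gas phase. Set against B3LYP-D3(BJ)/def2-SVP, ωB97M-V/def2-TZVP//B3LYP-D3(BJ)/def2-SVP lowers the barrier, counted from the minimum at the reactant end of the path, by 1.1 kcal/mol, both in electronic energy in the gas phase.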